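`[CH:5]#[N+:1][S-:4].COC(=O)[C:3]#[C:2]c1ccccc1`

Start with what is on the atoms that react. C5 of the small molecule carries one hydrogen and no other group. It is triple-bonded to N1, which has a formal plus charge, and N1 is joined to S4, which has a formal minus charge and carries no group at all. That makes an open chain of carbon, nitrogen and sulfur: `[CH:5]#[N+:1][S-:4]`. The other molecule is methyl phenylpropiolate, `COC(=O)[C:3]#[C:2]c1ccccc1`, a carbon-carbon triple bond with a different group on each end. C3 carries the methyl ester group, attached through its carbonyl carbon. C2 carries the phenyl ring, attached directly. Neither of these two carbons has a hydrogen.

The ends of the chain join the ends of the triple bond. Two bonds form: C5-C3 joins the chain's carbon to the carbon with the ester group, and S4-C2 joins the sulfur to the carbon with the phenyl ring. No bond breaks outright. C5-N1 and C3-C2, triple as drawn in the starting molecules, are ring bonds in the product.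

The product, `COC(=O)[c:3]1[cH:5][n:1][s:4][c:2]1-c1ccccc1`, is an isothiazole, a five-membered ring of three carbons, one nitrogen and one sulfur, with the nitrogen and sulfur as neighbours. It has no formal charges. Going round the ring from S4, the atoms are N1, C5 with its hydrogen, C3 with the methyl ester group, and C2 with the phenyl ring, which closes back onto S4. The ester and phenyl groups therefore end up on neighbouring ring carbons. Every atom of both starting molecules is in this one product.

As drawn, this reaction is a 1,3-dipolar cycloaddition of a nitrile sulfide to an alkyne; a card of that class is counted over 39 such reactions that we have computed ourselves, each with a path that joins its two ends; all of them pair a nitrile sulfide with an internal alkyne, and vary in the group on the nitrile sulfide's carbon and in the group on the beta carbon of the alkynoate. At ωB97M-V/def2-TZVP//B3LYP-D3(BJ)/def2-SVP in the gas phase, all energies are electronic; a barrier counts from the separated molecules. Eight of ten barriers of the card lie between 2.6 kcal/mol and 9.3 kcal/mol; the median is 5.6 kcal/mol. With each member left out in turn, the median of the others misses its barrier by 2.5 kcal/mol on the mean and comes within two kcal/mol for 44% of them. This reaction's own estimate, made without it, is 5.5 kcal/mol. The calculation gives a barrier of 9.0 kcal/mol. Among the card's barriers this one lies inside the span that holds eight of ten. The estimate is 3.5 kcal/mol too low; this miss is larger than the card's mean error, 2.5 kcal/mol. At the saddle point, for C5-C3 eight of ten of the card's reactions have 2.30 Å to 2.51 Å, the card estimates 2.42 Å, and the calculation gives 2.31 Å; for S4-C2 eight of ten of the card's reactions have 2.61 Å to 2.88 Å, the card estimates 2.70 Å, and the calculation gives 2.95 Å. The saddle point is early, judged by how far the bond changes have come.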